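The forecaster saw only the structures and the bonds that change; it saw no number of the calculation. The step as drawn is `N#CC[N:2]=[N+:8]=[N-:1].Fc1ccc(C[C:7]#[CH:3])cc1>>N#CC[n:2]1[n:8][n:1][c:7](Cc2ccc(F)cc2)[cH:3]1`. As drawn, from left to right, this step is a 1,3-dipolar cycloaddition of an azide to an alkyne. Partner A is `N#CC[N:2]=[N+:8]=[N-:1]`, which bears N1, N2 and N8, and partner B is `[CH:3]#[C:7]Cc1ccc(F)cc1`, which bears C3 and C7. In partner A, N2 is bonded to the methylene carbon of the cyanomethyl group, N8 stands in the middle of the three nitrogen atoms with a formal positive charge, and N1 is the free end with a formal negative charge. In partner B, C3 is the terminal carbon of the triple bond and carries the hydrogen, while C7 carries the fluorobenzyl group. Two bonds must form: N2-C3 and N1-C7. The product is a five-membered ring of three nitrogen atoms and two carbon atoms, and neither formal charge remains in it as drawn. In that ring N2 bears the cyanomethyl group, C7 bears the fluorobenzyl group, and C3 keeps its hydrogen.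

The forecaster reasoned that the cyanomethyl group would make partner A somewhat poor in electrons and would pull its orbitals down. The fluorobenzyl group was thought to be an ordinary alkyl substituent that would hardly alter partner B. A barrier should then come from a pair with no catalyst and no strong donor-acceptor match, and it should be a little higher when counted from the complex of the two partners. The forecaster reasoned that N1 would be the more reactive end of the dipole. N1 should attack the substituted carbon C7, while N2 should approach the open terminal carbon C3. The substituent at C7 and a better orbital match at C3 should make N2-C3 the shorter forming bond, with N1-C7 the longer. The forecaster pictured a transition state roughly midway along the path because both forming bonds should still be long while the alkyne should already be bent.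

The calculation locates a transition state with a single imaginary frequency of 407i cm-1. Along the path the bonds change in one stage. For the energies, unless something else is named, an energy here is a free energy (low modes after Grimme, 1 atm) at B3LYP-D3(BJ)/def2-TZVP on geometries from B3LYP-D3(BJ)/def2-SVP in the gas phase and a barrier is counted from the complex of the two partners. Counted from the separated molecules, the calculation has a 13.4 kcal/mol barrier in electronic energy above the separated molecules at B3LYP-D3(BJ)/def2-SVP in the gas phase. The climb from the complex comes out as a 23.3 kcal/mol barrier in free energy (low modes after Grimme, 1 atm) above the complex of the two partners at B3LYP-D3(BJ)/def2-TZVP//B3LYP-D3(BJ)/def2-SVP in the gas phase. The blind forecast of 29.0 kcal/mol for the barrier in free energy (low modes after Grimme, 1 atm) above the complex of the two partners at B3LYP-D3(BJ)/def2-TZVP//B3LYP-D3(BJ)/def2-SVP in the gas phase came out 5.7 kcal/mol too high.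

Taken apart at the transition state, the two partners differ in what their shapes cost: the electronic distortion energy of partner B at B3LYP-D3(BJ)/def2-SVP in the gas phase, 8.3 kcal/mol, is smaller than that of partner A, 18.5 kcal/mol. The other term of this analysis is an electronic interaction energy of -13.5 kcal/mol between the two distorted partners at the transition state at B3LYP-D3(BJ)/def2-SVP in the gas phase. Among the frontier orbitals, the gap from the HOMO of partner B to the LUMO of partner A at B3LYP-D3(BJ)/def2-SVP, 5.1 eV, is smaller than the gap from the HOMO of partner A to the LUMO of partner B at B3LYP-D3(BJ)/def2-SVP, 7.2 eV. By bond order is meant the Wiberg bond order in the IAO basis, by charge the IAO charge, at B3LYP-D3(BJ)/def2-SVP. On this scheme, partner B has given up 0.05 e of charge at the transition state, and partner A has taken up 0.05 e of charge at the transition state.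

The geometry comes next, one forming bond at a time. The optimised structure has N2-C3 measuring 2.22 Å at the transition state. The forecast of 2.15 Å for N2-C3 came out 0.07 Å too short, which counts as a hit. The second forming bond is N1-C7 measuring 2.17 Å. The forecast of 2.30 Å for N1-C7 came out 0.13 Å too long, which counts as a hit. Between the two, N1-C7 at the transition state, 2.17 Å, is shorter than N2-C3, 2.22 Å. The ring of the product has N2-C3 measuring 1.36 Å at the product end of the path and N1-C7 measuring 1.37 Å.

Bond orders place the structure on the path. The optimised geometry has N2-C3 with a bond order of 0.26 at the transition state and N1-C7 with a bond order of 0.29. Inside the partners, the calculation has N8-N1 with a bond order of 2.13 and C3-C7 with a bond order of 2.54. N2-C3 stands at 21% of its change in bond order, and N1-C7 stands at 22% of its change in bond order. The two forming bonds give a synchronicity of 0.98 at the transition state. On average the two forming bonds stand at 22% of their change in bond order at the transition state. The blind forecast that the transition state would be central does not hold: this is an early transition state.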